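A: The forecaster's first thought came from this drawing: `C1C[O:2][CH2:5][CH:3]=[CH:9]C1>>C1C[O:2][C@H:9]([CH:3]=[CH2:5])C1`. The forecaster pictured an oxygen shifting from one end of an allyl unit to the other.

B: What can be read off the drawing itself?

A: O2-C5 breaks and O2-C9 forms, C3-C9 drops to a single bond and C5-C3 rises to a double bond. The drawn ring of the reactant has seven atoms, O2 among them. The ring of the product has five atoms, and C9 carries a vinyl group.

B: What did the forecaster make of the height of such a shift?

A: The forecaster reasoned that a thermal shift of this type would have no low-energy concerted route. It reasoned that the passage would look like a loosely bound allyl and alkoxide pair, with O2 bridging the fragment. The forecaster argued that the carbon-oxygen bonds were strong and that the allyl character would find only weak support, since the allyl carbons would have no substituent beyond the ring carbons.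

B: Would anything have helped, in that reasoning?

A: Donation from the oxygen lone pairs should help somewhat, and the ring tether should keep C9 close to O2. The forecaster concluded that this help would not remove the cost of the shift.

B: And the transition state, how was that imagined?

A: The forecaster expected both carbon-oxygen distances to be long and nearly equal. It reasoned that O2-C5 would be a little shorter than O2-C9, because the contraction of the ring would be only partly done. The forecaster judged that the overall energy change would be small and that the transition state should therefore be central.

B: Then the calculation. What convention do its energies carry?

A: Energies are given in electronic energy at ωB97M-V/def2-TZVP//B3LYP-D3(BJ)/def2-SVP in the gas phase, unless something else is named, and a barrier is counted from the minimum at the reactant end of the path. For the change from the seven-membered ring to the five-membered ring, the calculation gives a reaction energy in electronic energy between the minima at the two ends of the path at ωB97M-V/def2-TZVP//B3LYP-D3(BJ)/def2-SVP in the gas phase that comes to -1.9 kcal/mol.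

B: And the climb to the saddle point?

A: The climb comes out as a barrier of 73.7 kcal/mol in electronic energy above the minimum at the reactant end of the path at ωB97M-V/def2-TZVP//B3LYP-D3(BJ)/def2-SVP in the gas phase. The blind forecast of 47.0 kcal/mol for the barrier in electronic energy above the minimum at the reactant end of the path at ωB97M-V/def2-TZVP//B3LYP-D3(BJ)/def2-SVP in the gas phase lies 26.7 kcal/mol under the calculated value.

B: What kind of saddle point is it?

A: It has a single imaginary frequency of 567i cm-1, and the path has a single stage.

B: Take the forming contact next.

A: The optimised structure has an O2-C9 distance of 2.30 Å at the transition state, set against an O2-C9 distance of 1.42 Å at the product end of the path. The blind forecast of 2.25 Å for O2-C9 at the transition state is 0.05 Å shorter than the calculated value and counts as a hit.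

B: Now the bond that breaks.

A: Along the path stand an O2-C5 distance of 1.41 Å at the reactant end of the path and an O2-C5 distance of 2.25 Å at the transition state. The forecast of 2.15 Å for O2-C5 is 0.10 Å shorter than the calculated value and counts as a hit.

B: How do the two compare at the saddle point?

A: O2-C9 at the transition state, 2.30 Å, is longer than O2-C5, 2.25 Å.

B: What do the bond orders add?

A: The charges are IAO charges and the bond orders are of Wiberg's kind, in the IAO basis, at B3LYP-D3(BJ)/def2-SVP. For the two carbon-oxygen bonds, the calculation has a bond order of 0.35 for O2-C9 at the transition state and a bond order of 0.39 for O2-C5. The allyl carbons show a bond order of 1.44 for C3-C9 and a bond order of 1.49 for C5-C3.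

B: And the motion across the saddle point?

A: Of the stretching of the two forming and breaking bonds in the imaginary mode, O2-C9 makes up 44%, and of the stretching of the two forming and breaking bonds in the imaginary mode, O2-C5 makes up 56%.

B: How far has each bond come?

A: O2-C9 has covered 36% of the way to its product bond order at the transition state, and O2-C5 has covered 60% of the way to its product bond order. On average the two forming and breaking bonds stand at 48% of their change in bond order. The same structure has a synchronicity of 0.75 at the transition state.

B: So where does the transition state stand on the path?

A: The blind forecast that the transition state would be central holds: the transition state is central.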